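A forecaster saw the structures of the two reactants and the bonds that change, and it saw no number from the calculation. The reaction as drawn is `O=c1[c:4]([O-:2])c(C(=O)NCCCc2cc(c(Cl)cc2)Cl)ccn1C.[Br:1][CH2:6]c1ccc(cc1)F>>c1(ccc(F)cc1)[CH2:6][O:2][c:4]1c(ccn(c1=O)C)C(NCCCc1cc(Cl)c(cc1)Cl)=O.[Br-:1]`. In kind, the step is a substitution of halide by an aryloxide. O2 carries the negative charge and is bonded to C4 of the ring that also carries the amide group. C6 is a methylene carbon between Br1 and a para-fluorophenyl ring. O2-C6 forms and C6-Br1 breaks.

The forecaster pictured O2 attacking C6 from the rear with Br1 leaving in one step. The forecaster reasoned that the charge on O2 would spread into the ring and the neighbouring ring carbonyl, but it was mistaken about that carbonyl, which is cross-conjugated and cannot take the charge by resonance. The forecaster thought that the adjacent amide hydrogen would also hold O2 back. The forecaster argued that both effects would lower the reactivity of O2 and put the barrier above that of a simple phenoxide. The forecaster expected the ring on C6 to work the other way through conjugation at the transition state. It judged bromide a good leaving group, and it thought the para fluorine would matter little. The forecaster inferred a value for the barrier from this balance. The forecaster expected an exothermic step and a transition state somewhat early to central. It reasoned that C6-Br1 would be stretched beyond its normal length. It reasoned that O2-C6 would remain long, well beyond a finished ether bond.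

The coordinates and energies are those of OrbMol v2, a neural network potential. Throughout, barriers count from the complex of the two partners, as gas-phase electronic energy, save where noted. The computation gives a barrier that comes to 16.7 kcal/mol. The blind guess of 13.0 kcal/mol for the barrier lay 3.7 kcal/mol too low. The barrier comes from a single starting conformer.

Now the geometry and bonding of the saddle point. GFN2-xTB yielded the Wiberg bond orders and the charges. The attacking oxygen, the methylene carbon and the leaving bromine define an angle O2-C6-Br1 of 167° in the transition state. The bonds in question carry a bond order of 0.37 for O2-C6 in the transition state, a bond order of 0.39 for C6-Br1 and a bond order of 1.29 for C4-O2. On the two partners, the substrate has given up charge at the saddle point, and the fluorobenzyl bromide has taken up charge at the transition state.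

The lengths come next. The leaving bromine offers a reference in a C6-Br1 distance of 1.99 Å at the reactant end. The optimised structure of the saddle point has C6-Br1 of length 2.59 Å at the saddle. The guess of 2.35 Å for C6-Br1 was 0.24 Å too short. The ether link of the product shows O2-C6 measuring 1.45 Å at the path's end. Its counterpart in the computed saddle point is an O2-C6 distance of 1.93 Å at the transition state. The guess of 2.05 Å for O2-C6 proved 0.12 Å too long. The potential was fitted to ωB97M-V in def2-TZVPD.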